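`C/[N+:9]([CH2-:5])=[CH:8]\[C:1](C)=O.C/[CH:2]=[CH:4]/OC(F)(F)F`

Bonds to make: C5 and C8 of `C/[N+:9]([CH2-:5])=[CH:8]\[C:1](C)=O` each have to bond to one alkene carbon of `C/[CH:2]=[CH:4]/OC(F)(F)F`, C2 or C4. That means two new carbon-carbon bonds. No bond is drawn as breaking outright, and C2-C4 and C8-N9 each drop to a single bond. Who is who, for my later self: C8 carries the acetyl group, C5 is the methylene end, and N9 is the middle atom and bears a methyl group. On the alkene, C2 bears the methyl group and C4 the trifluoromethoxy group.

The two ends can pair up in two ways. Path 2 forms C8-C2 and C5-C4: `C/[N+:9]([CH2-:5])=[CH:8]\[C:1](C)=O.C/[CH:2]=[CH:4]/OC(F)(F)F>>C[N:9]1[CH2:5][C@@H:4](OC(F)(F)F)[C@H:2](C)[C@H:8]1[C:1](C)=O`. Its product puts the methyl-bearing carbon next to the acetyl-bearing carbon, in a five-membered ring. Path 1 forms C8-C2 and C5-C4 as well and ends at `CC(=O)[C@H:8]1[C@@H:2](C)[C@H:4](OC(F)(F)F)[CH2:5][N:9]1C`. Path 4 swaps the partners, forms C8-C4 and C5-C2, and ends at `CC(=O)[C@@H:8]1[C@H:4](OC(F)(F)F)[C@@H:2](C)[CH2:5][N:9]1C`. Path 3 forms C8-C4 and C5-C2 as well and ends at `C[C:1](=O)[C@H:8]1[C@H:4](OC(F)(F)F)[C@@H:2](C)[CH2:5][N:9]1C`. Within each pairing the paths go by different names, with methyl as the reference group on the alkene: path 2 and path 4 are exo, path 1 and path 3 are endo. All four transition states are s-cis at the carbonyl group on C8.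

Open questions. How far have the new bonds come at each transition state? How evenly do they share that progress? How high is each barrier? Which barriers can be told apart at all?

One definition before the progress figures: by bond order is meant the Wiberg bond order in the IAO basis, at B3LYP-D3(BJ)/def2-SVP. I want two readings per path, the share of each forming bond, then the average and the synchronicity.

Start with path 2. In the optimised structure, C8-C2 stands at 25% of its change in bond order at the transition state of path 2, and C5-C4 stands at 35% of its change in bond order. For the pair, the two forming bonds have made 30% of their change in bond order on average, and the structure has a synchronicity of 0.83 at the transition state of path 2.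

Path 4 is the exo path of the swapped pairing, where C8 meets C4 and C5 meets C2. Here C8-C4 stands at 26% of its change in bond order at the transition state of path 4, and C5-C2 stands at 35% of its change in bond order. For the pair, the two forming bonds have made 31% of their change in bond order on average, and the structure has a synchronicity of 0.85 at the transition state of path 4.

Path 3 keeps that pairing under the name endo. Its structure gives the following shares: C8-C4 stands at 26% of its change in bond order at the transition state of path 3, and C5-C2 stands at 36% of its change in bond order. For the pair, the two forming bonds have made 31% of their change in bond order on average, and the structure has a synchronicity of 0.83 at the transition state of path 3.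

Back to C8 meeting C2 for path 1, this time under the name endo. Here C8-C2 stands at 27% of its change in bond order at the transition state of path 1, and C5-C4 stands at 34% of its change in bond order. For the pair, the two forming bonds have made 31% of their change in bond order on average, and the structure has a synchronicity of 0.88 at the transition state of path 1.

As for the place on the path, the transition state is early in all four paths.

Now the heights of the four paths. The level is ωB97M-V/def2-TZVP//B3LYP-D3(BJ)/def2-SVP in the gas phase, the energies are given in electronic energy and a barrier is counted from the separated molecules, unless something else is named. Side by side, in rising order of the barrier in electronic energy above the separated molecules at ωB97M-V/def2-TZVP//B3LYP-D3(BJ)/def2-SVP in the gas phase: path 1, 4.5 kcal/mol, and path 2, 4.7 kcal/mol, and path 4, 5.0 kcal/mol, about the same; path 3, 6.3 kcal/mol. For the two paths that form C8-C2 and C5-C4, the barrier in electronic energy above the separated molecules at ωB97M-V/def2-TZVP//B3LYP-D3(BJ)/def2-SVP in the gas phase of path 1 and that of path 2 lie 0.2 kcal/mol apart, which counts as about the same. Path 1 and path 2 lie too close to name a winner. Setting path 4 beside path 1, the barrier in electronic energy above the separated molecules at ωB97M-V/def2-TZVP//B3LYP-D3(BJ)/def2-SVP in the gas phase of path 4 and that of path 1 lie 0.5 kcal/mol apart, which counts as about the same. For the two endo paths, the barrier in electronic energy above the separated molecules at ωB97M-V/def2-TZVP//B3LYP-D3(BJ)/def2-SVP in the gas phase of path 1 lies 1.8 kcal/mol below that of path 3. The series spans a range of 1.8 kcal/mol between the lowest and the highest value of the barrier in electronic energy above the separated molecules at ωB97M-V/def2-TZVP//B3LYP-D3(BJ)/def2-SVP in the gas phase in the series.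

What about the products of the four paths? Side by side, in rising order of the reaction energy in electronic energy between the separate, relaxed molecules of the two sides at ωB97M-V/def2-TZVP//B3LYP-D3(BJ)/def2-SVP in the gas phase: path 2, -62.8 kcal/mol; path 4, -61.4 kcal/mol, and path 1, -61.2 kcal/mol, and path 3, -60.5 kcal/mol, about the same.

One thing left for my notes: the barriers from the level used for the geometries, so that I can compare them with the ones above. Path 2 has a 1.1 kcal/mol barrier in electronic energy above the separated molecules at B3LYP-D3(BJ)/def2-SVP in the gas phase on path 2. Path 4 has a 0.9 kcal/mol barrier in electronic energy above the separated molecules at B3LYP-D3(BJ)/def2-SVP in the gas phase on path 4. Path 3 has a 0.9 kcal/mol barrier in electronic energy above the separated molecules at B3LYP-D3(BJ)/def2-SVP in the gas phase on path 3. Path 1 has a 1.0 kcal/mol barrier in electronic energy above the separated molecules at B3LYP-D3(BJ)/def2-SVP in the gas phase on path 1.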